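Picture what the forecaster had in front of it: two drawn reactants, one drawn product, the list of bonds that change, and the question. What did it lack? Every number of the calculation. You see the same drawings here: `C/[N:1]=[O+:4]\[C-:8](C)C` and `C[CH:5]=O` on one side, `C[NH:1][O:4][C:8](C)(C)[C:5](C)=O` on the other.

Read the drawings with me. In the reactant, N1 is doubly bonded to O4, O4 carries a formal positive charge, and C8 carries a formal negative charge and two methyl groups. In the aldehyde, C5 bears H5. In the product C8-C5 is a new bond, N1-H5 is a new bond, and C5-H5 is lost. Count the atoms involved: N1, O4, C8, C5 and H5, a ring of five.

How did the forecaster reason from there? The forecaster judged the charged reactant to be high in energy and the neutral product to be low, and it reasoned that the step should release much energy. It thought that such a release should shift the transition state toward the reactants. The forecaster argued that breaking a bond to hydrogen while a carbon-carbon bond forms in a five-atom arrangement would demand real distortion. It expected the two methyl groups on C8 to slow the attack on C5, and it expected the methyl group of the aldehyde to make C5 somewhat poorer as a target. The forecaster concluded that the barrier should be moderate rather than small. For the geometry, the forecaster pictured the hydrogen roughly between its two partners, with its old bond stretched and its new bond still long. It thought that the carbon-carbon bond would be only partly made. Its final guess for the transition state was central.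

Now to the saddle point itself. The calculation gives lengths of 2.35 Å for C8-C5 and 1.47 Å for N1-H5 and 1.25 Å for C5-H5 at the transition state. What do bond order and charge mean in what follows? Here charges are IAO charges and bond orders are Wiberg bond orders in the IAO basis, at B3LYP-D3(BJ)/def2-SVP on the data set's geometries. The calculation gives C8-C5 with a bond order of 0.25 at the transition state, N1-H5 with a bond order of 0.31 and C5-H5 with a bond order of 0.61. How far has each bond come? On the two bonds at C5: C8-C5 has made 28% of its change in bond order, and C5-H5 has made 33% of its change in bond order. On the bond to nitrogen: N1-H5 has made 34% of its change in bond order. Over all three, the three forming and breaking bonds have made 32% of their change in bond order on average. One of the remaining ring bonds appears as C8-O4 with a bond order of 1.20.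

Next you need the energies, and a convention for them: barriers are counted from the separate reactants, each as the data set optimised it on its own; unless something else is named they are given in electronic energy, in the gas phase, at B3LYP-D3/TZVP. Bond orders and charges are ours, at B3LYP-D3(BJ)/def2-SVP on the geometries of the RGD1 data set; the energies are that set's own, at B3LYP-D3/TZVP; the set assigned the saddle point to this reaction with a trained classifier, and it reports no path followed from it at a DFT level. How high is the climb? The calculation gives a 10.7 kcal/mol barrier in electronic energy at B3LYP-D3/TZVP in the gas phase (above the separate reactants, each as the data set optimised it on its own). For the two sides it gives a -66.2 kcal/mol reaction energy in electronic energy at B3LYP-D3/TZVP in the gas phase (between the molecules of the two sides, each as the data set optimised it on its own). For the way back it gives a 76.9 kcal/mol reverse barrier in electronic energy at B3LYP-D3/TZVP in the gas phase (above the product as the data set optimised it on its own).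

Now go through the items one by one. On the breaking bond: the blind forecast of 1.30 Å for C5-H5 at the transition state came out 0.05 Å too long, which counts as a hit. On the bond to nitrogen: the forecast of 1.40 Å for N1-H5 came out 0.07 Å too short, which counts as a hit. On the position of the saddle point: the blind forecast that the transition state would be central does not hold: the transition state is early. On the barrier: the blind forecast of 28.0 kcal/mol for the barrier in electronic energy at B3LYP-D3/TZVP in the gas phase (above the separate reactants, each as the data set optimised it on its own) came out 17.3 kcal/mol too high.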